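The groups at the reacting carbons can be read straight from the drawing: `O=[C:1]=[CH2:9].CC(C)(C)[CH:5]=[C:3]=O>>CC(C)(C)[C@H:5]1[C:1](=O)[CH2:9][C:3]1=O`. The step drawn here, read from left to right, is a [2+2] cycloaddition of two ketenes to a cyclobutane-1,3-dione.

One molecule, `O=[C:1]=[CH2:9]`, is ketene itself. Its central carbon, C1, has a double bond to oxygen and a double bond to C9. C9 is a methylene end with two hydrogens. The other molecule, `CC(C)(C)[CH:5]=[C:3]=O`, has C3 as its central carbon, with a double bond to oxygen and a double bond to C5. C5 carries one hydrogen and a tert-butyl group, whose quaternary carbon is bonded directly to C5. C1 and C3 carry no hydrogen. The reacting atoms are four carbons, two from each molecule, and the tert-butyl group stands on one of them.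

Two bonds form, and each joins the central carbon of one molecule to the end carbon of the other. C9-C3 is a new bond from the methylene end of ketene to the central carbon of the substituted molecule. C1-C5 is a new bond from the central carbon of ketene to the carbon bearing the tert-butyl group. C9-C1 drops to a single bond. C5-C3 drops to a single bond. The two carbon-oxygen double bonds remain as drawn, and no bond breaks.

The product, `CC(C)(C)[C@H:5]1[C:1](=O)[CH2:9][C:3]1=O`, has a new four-membered ring made up of C1, C9, C3 and C5. C1 and C3 are now ring ketone carbons facing each other across the ring, C9 is a ring methylene, and C5 bears its hydrogen and the tert-butyl group.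

Counted from the separated molecules; in this class two molecules meet at the saddle point; all at B3LYP-D3(BJ)/def2-SVP in the gas phase, the geometries and harmonic frequencies too. Zero-point energy is what a molecule's vibrations keep at absolute zero; a barrier takes in its change from starting point to saddle point. This reaction's barrier: 16.1 kcal/mol in electronic energy, 18.1 kcal/mol with zero-point energy; the correction is +2.0 kcal/mol. 99 reactions of the class are counted: their median correction is +1.2 kcal/mol, and four of five run from +0.7 kcal/mol to +1.7 kcal/mol. What to try on a further reaction of the class: add 1.2 kcal/mol, allow a margin of 0.5 kcal/mol; at least four cases in five stayed inside that. Here: 16.1 kcal/mol plus 1.2 kcal/mol makes 17.3 kcal/mol, against 18.1 kcal/mol computed: 0.8 kcal/mol apart, outside the margin.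

How often such an estimate holds was counted on some computed cases of the class; for further cases it may hold less often.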